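How much does the barrier of `Br/[CH:9]=[CH:2]/[CH:3]=[CH2:7].CC(=O)OC[CH:5]=[O:1]>>CC(=O)OC[C@H:5]1[C@@H:9](Br)[CH:2]=[CH:3][CH2:7][O:1]1` change from one level of theory to another?

Let us start with the bonds. Two new bonds have to be made: C9-C5 forms between the bromine-bearing end of the diene and the aldehyde carbon, and C7-O1 forms between the methylene end of the diene and the aldehyde oxygen. No bond is drawn as breaking outright; the others change their type. C5-O1 drops to a single bond. C9-C2 and C3-C7 each drop to a single bond, while C2-C3 rises to a double bond. Read along the drawn product: O1, C5, C9, C2, C3 and C7 make a six-membered ring, with the bromine on C9 and the acetoxymethyl group on C5.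

The step drawn here, read from left to right, is a hetero-Diels-Alder reaction of a diene with a heterodienophile.

The geometries come from one level, B3LYP-D3(BJ)/def2-SVP: the saddle point and the minima on both sides were optimised there, in the gas phase. Every other level is a single point on those geometries. At the saddle point the reacting atoms form a ring of six atoms, and the transition state is endo. Two questions are open. What does each of the other levels do to the barrier of this one saddle point? And what becomes of the reaction energy?

Unless something else is named, an energy here is an electronic energy at B3LYP-D3(BJ)/def2-SVP in the gas phase and a barrier is counted from the separated molecules.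

We take the shifts before the barriers, one level at a time, beginning with a level that changes both functional and basis set. In the calculation, set against B3LYP-D3(BJ)/def2-SVP, PBE0-D3(BJ)/def2-TZVP//B3LYP-D3(BJ)/def2-SVP raises the barrier, counted from the separated molecules, by 2.1 kcal/mol; both barriers are in electronic energy in the gas phase. The next level keeps the basis set of the geometry's own level and changes the functional. On these structures, set against B3LYP-D3(BJ)/def2-SVP, ωB97X-D/def2-SVP//B3LYP-D3(BJ)/def2-SVP raises the barrier, counted from the separated molecules, by 4.2 kcal/mol; both barriers are in electronic energy in the gas phase. The last level keeps that functional and changes the basis set. For this final step in the series, set against B3LYP-D3(BJ)/def2-SVP, ωB97X-D/def2-TZVP//B3LYP-D3(BJ)/def2-SVP raises the barrier, counted from the separated molecules, by 8.4 kcal/mol; both barriers are in electronic energy in the gas phase.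

Now for the barriers themselves, in the same order of levels, with the geometry's own level at the head. Level after level on the same structures (the saddle point and the minima on both sides, from B3LYP-D3(BJ)/def2-SVP), the barrier in electronic energy above the separated molecules in the gas phase reads 17.0 kcal/mol at B3LYP-D3(BJ)/def2-SVP, 19.1 kcal/mol at PBE0-D3(BJ)/def2-TZVP, 21.2 kcal/mol at ωB97X-D/def2-SVP and 25.4 kcal/mol at ωB97X-D/def2-TZVP.

The remaining question is the reaction energy, taken in the same order of levels. The geometry's own level returns a -29.6 kcal/mol reaction energy at B3LYP-D3(BJ)/def2-SVP in the gas phase, in electronic energy, between the separate, relaxed molecules of the two sides. Next stands a -32.1 kcal/mol reaction energy at PBE0-D3(BJ)/def2-TZVP//B3LYP-D3(BJ)/def2-SVP in the gas phase, in electronic energy, between the separate, relaxed molecules of the two sides. Then comes a -33.8 kcal/mol reaction energy at ωB97X-D/def2-SVP//B3LYP-D3(BJ)/def2-SVP in the gas phase, in electronic energy, between the separate, relaxed molecules of the two sides. The final single point gives a -27.6 kcal/mol reaction energy at ωB97X-D/def2-TZVP//B3LYP-D3(BJ)/def2-SVP in the gas phase, in electronic energy, between the separate, relaxed molecules of the two sides.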